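`COC(=O)C[N+:9](=[CH2:5])[O-:1].CO/[CH:7]=[CH:8]/C#N`

How high is the barrier of this step, and by how much does that number differ from level to level? Start with the reacting atoms. In the first partner, N9 carries the formal positive charge and O1, bonded to it, the formal negative charge. N9 is double bonded to the methylene end C5 and also bears a methylene group that leads on to the methyl ester group. In the second partner, the alkene carbon C7 bears the methoxy group and the alkene carbon C8 bears the cyano group. The step as drawn is `COC(=O)C[N+:9](=[CH2:5])[O-:1].CO/[CH:7]=[CH:8]/C#N>>COC(=O)C[N:9]1[CH2:5][C@H:8](C#N)[C@@H:7](OC)[O:1]1`.

The step drawn here, read from left to right, is a 1,3-dipolar cycloaddition of a nitrone to an alkene.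

Two bonds form, C5-C8 and O1-C7, and the product holds a five-membered ring made of O1, N9, C5, C8 and C7. C5-N9 drops to a single bond, and so does C8-C7. The transition state is endo, with the reacting atoms in a ring of five. The saddle point and the minima on both sides were optimised at B3LYP-D3(BJ)/def2-SVP, and every other level here is a single point on those structures. How high does the saddle point stand, and how much energy does the whole step release?

Here the level is B3LYP-D3(BJ)/def2-SVP in the gas phase, energies are told in electronic energy and a barrier is measured from the separated molecules, save where something else is named. The calculation assigns the step a barrier that comes to 0.5 kcal/mol above the separated molecules, in electronic energy at B3LYP-D3(BJ)/def2-SVP in the gas phase. For the two sides of the reaction it has a reaction energy of -34.8 kcal/mol between the separate, relaxed molecules of the two sides, in electronic energy at B3LYP-D3(BJ)/def2-SVP in the gas phase. What happens to the barrier if the count starts from the two partners already bound to each other? The step then has a barrier that comes to 13.7 kcal/mol above the complex of the two partners, in electronic energy at B3LYP-D3(BJ)/def2-SVP in the gas phase. Counted from the complex of the two partners the barrier in electronic energy at B3LYP-D3(BJ)/def2-SVP in the gas phase is 13.2 kcal/mol higher than counted from the separated molecules. Keep basis-set superposition in mind: with a double-zeta basis, partners that sit close use each other's basis functions, so the complex and the saddle point both come out a few kcal/mol too low relative to the separated molecules.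

Now the single points on these structures. What barrier and what reaction energy come from another functional in the basis set of the optimisation? The first of the two single points assigns the step a barrier that comes to 3.6 kcal/mol above the separated molecules, in electronic energy at ωB97X-D/def2-SVP//B3LYP-D3(BJ)/def2-SVP in the gas phase. For the two sides it has a reaction energy of -41.5 kcal/mol between the separate, relaxed molecules of the two sides, in electronic energy at ωB97X-D/def2-SVP//B3LYP-D3(BJ)/def2-SVP in the gas phase. With B3LYP-D3(BJ)/def2-SVP as the reference, ωB97X-D/def2-SVP//B3LYP-D3(BJ)/def2-SVP gives a barrier, counted from the separated molecules, that is 3.1 kcal/mol higher, in electronic energy in the gas phase.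

The last single point has another functional and another basis set. What does it give for the same saddle point and the same two sides? It assigns the step a barrier that comes to 6.5 kcal/mol above the separated molecules, in electronic energy at ωB97M-V/def2-TZVP//B3LYP-D3(BJ)/def2-SVP in the gas phase. For the two sides it has a reaction energy of -38.7 kcal/mol between the separate, relaxed molecules of the two sides, in electronic energy at ωB97M-V/def2-TZVP//B3LYP-D3(BJ)/def2-SVP in the gas phase. With B3LYP-D3(BJ)/def2-SVP as the reference, ωB97M-V/def2-TZVP//B3LYP-D3(BJ)/def2-SVP gives a barrier, counted from the separated molecules, that is 6.0 kcal/mol higher, in electronic energy in the gas phase.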